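Let us start with what the forecaster can see and what stays hidden. On the board there is the ring `N[CH:8]1[CH2:3][NH:4][N:2](O)[CH2:9]1`, the two fragments it gives, `O/[N:2]=[NH+:4]/[CH2-:3]` and `N[CH:8]=[CH2:9]`, and the list of bonds that change. No geometry of the saddle point and no energy is on view.

We read the drawing ourselves. Five atoms make up the ring. The amino group stands on C8, the hydroxyl group on N2, and N4 carries one hydrogen. In this step C8-C3 breaks and C9-N2 breaks. No new sigma bond appears in the drawn products, N2-N4 rises to a double bond in the dipole, and C8-C9 rises to a double bond in the alkene fragment. The other fragment is drawn with a negative formal charge on C3 and a positive one on N4.

Now the forecast. The forecaster reasoned that a ring giving up two sigma bonds for fragments with little stabilization of their own should pay heavily in energy. It reasoned that such a costly step should have a late transition state, with both bonds already stretched. On the two distances the forecaster thought backwards from the ring closure. It pictured C9 as the nucleophilic carbon of the alkene fragment, pushed by the amino group on C8, and it mistook N2 for the electrophilic end of the dipole, which in an azomethine imine is the carbon, here C3. The forecaster inferred that C8-C3 should be the longer of the two gaps at the saddle point and that C9-N2 should be the shorter one. For the barrier the forecaster argued that the amino group would help the alkene fragment and that the oxygen on N2 would help the dipole only slightly. It concluded that the dipole would remain a high-energy species, and it expected a costly fragmentation.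

We turn to the calculation, geometry before anything else. At the start it gives C8-C3 at 1.56 Å at the reactant end of the path and C9-N2 at 1.48 Å. At the saddle point it finds 2.23 Å for C8-C3 and 2.29 Å for C9-N2 at the transition state, and the reacting atoms form a ring of five there. The vibration that carries the system across has a single imaginary frequency of 412i cm-1.

How far have the bonds gone? A word on terms: by bond order is meant the Wiberg bond order in the IAO basis, by charge the IAO charge, at B3LYP-D3(BJ)/def2-SVP. According to the calculation, the bond order of C8-C3 at the transition state, 0.34, and that of C9-N2, 0.32, are about the same. On average, the two breaking bonds have made 66% of their change in bond order on average at the transition state. The bonds inside the fragments come out with a bond order of 1.55 for C8-C9, a bond order of 1.31 for C3-N4 and a bond order of 1.27 for N2-N4. The calculation also gives a synchronicity of 0.98 at the transition state, and the path runs in one stage.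

The charges are next on the board. For the carbon drawn as the carbanion the calculation gives -0.14 e on C3 at the reactant end of the path and -0.25 e on C3 at the transition state. For the methylene carbon of the alkene fragment it gives -0.15 e on C9 at the reactant end of the path and -0.33 e on C9 at the transition state.

Now we need energies, and the convention comes with them: what follows is electronic energy at ωB97M-V/def2-TZVP on geometries from B3LYP-D3(BJ)/def2-SVP in the gas phase wherever nothing else is named, with each barrier counted from the minimum at the reactant end of the path. The calculation gives a 57.4 kcal/mol barrier in electronic energy above the minimum at the reactant end of the path at ωB97M-V/def2-TZVP//B3LYP-D3(BJ)/def2-SVP in the gas phase. Between the two ends it gives a reaction energy of 39.1 kcal/mol in electronic energy between the minima at the two ends of the path at ωB97M-V/def2-TZVP//B3LYP-D3(BJ)/def2-SVP in the gas phase.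

That leaves the verdicts, item by item. On the position of the saddle point: the blind forecast that the transition state would be late holds: the saddle point is late. On the carbon-carbon gap: the blind forecast of 2.50 Å for C8-C3 at the transition state came out 0.27 Å too long. On the carbon-nitrogen gap: the forecast of 2.12 Å for C9-N2 came out 0.17 Å too short. On the height of the barrier: the blind forecast of 43.0 kcal/mol for the barrier in electronic energy above the minimum at the reactant end of the path at ωB97M-V/def2-TZVP//B3LYP-D3(BJ)/def2-SVP in the gas phase came out 14.4 kcal/mol too low.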